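Take a look at the two molecules before you think about any energy. In `COC/[CH:5]=[S+:2]/[O-:1]` the carbon C5 carries one hydrogen and a methoxymethyl group, and a double bond joins it to S2. S2 bears a positive formal charge, and its neighbour O1 bears a negative one. So the reacting chain runs C5, S2, O1, with a carbon at one end and an oxygen at the other. In `C[C:9]#[C:8]Br` a triple bond joins C8 and C9; bromine sits on C8 and a methyl group sits on C9.

What can you do with two such partners? C5 must bond to one alkyne carbon and O1 to the other, and a ring of five atoms closes through S2. The two alkyne ends differ, so there are two ways to do it. On the bromo-bearing carbon at carbon path, `COC/[CH:5]=[S+:2]/[O-:1].C[C:9]#[C:8]Br>>COC[C@H:5]1[S:2][O:1][C:9](C)=[C:8]1Br`, C5-C8 forms and O1-C9 forms. The product is `COC[C@H:5]1[S:2][O:1][C:9](C)=[C:8]1Br`, with bromine on the ring carbon next to C5 and the methyl group on the carbon bound to O1. On the bromo-bearing carbon at oxygen path, `COC/[CH:5]=[S+:2]/[O-:1].C[C:9]#[C:8]Br>>COC[C@@H:5]1[S:2][O:1][C:8](Br)=[C:9]1C`, C5-C9 forms and O1-C8 forms. That gives `COC[C@@H:5]1[S:2][O:1][C:8](Br)=[C:9]1C`, with the methyl group next to C5 and bromine on the carbon bound to O1. In both products C5-S2 drops to a single bond and C8-C9 drops to a double bond.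

Which pairing would you pick from the drawing alone? Here is what a blind forecaster made of it. The forecaster reasoned that C5 would be the nucleophilic end of the dipole. The forecaster reasoned that bromine would draw density from C8 and make it the better partner for C5. The forecaster thought that O1 should go to C9 with its weakly donating methyl group. The forecaster argued that the other pairing would be a mismatch at both ends. The forecaster expected that the bromo-bearing carbon at carbon path would have the lower barrier. It guessed a size for the gap between the two barriers.

One convention first: unless something else is named, an energy here is an electronic energy at ωB97M-V/def2-TZVP on geometries from B3LYP-D3(BJ)/def2-SVP in the gas phase, and a barrier is counted from the separated molecules. The blind forecast that the bromo-bearing carbon at carbon path would have the lower barrier holds: the barrier in electronic energy above the separated molecules at ωB97M-V/def2-TZVP//B3LYP-D3(BJ)/def2-SVP in the gas phase on the bromo-bearing carbon at carbon path, 19.3 kcal/mol, is lower than that on the bromo-bearing carbon at oxygen path, 25.7 kcal/mol. As to the size of the separation, the blind forecast of 3.0 kcal/mol for the gap by which the bromo-bearing carbon at carbon path would lie below the other, both barriers taken in electronic energy above the separated molecules at ωB97M-V/def2-TZVP//B3LYP-D3(BJ)/def2-SVP in the gas phase, came out 3.4 kcal/mol too small.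

Now walk each path to its saddle point. How do you measure the way a bond has come? Bond orders are Wiberg bond orders in the IAO basis, at B3LYP-D3(BJ)/def2-SVP. C5-C8 has covered 30% of the way to its product bond order at the transition state of the bromo-bearing carbon at carbon path, and O1-C9 has covered 24% of the way to its product bond order. Turn to the other path. C5-C9 has covered 31% of the way to its product bond order at the transition state of the bromo-bearing carbon at oxygen path, while O1-C8 has covered 24% of the way to its product bond order.

Where do these two transition states sit along their paths? The transition state is early in both paths. Now lay the two paths next to each other. The two paths are about the same in the mean share of their change in bond order that the two forming bonds have made and the synchronicity, all at the transition state.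

Where, then, do the two paths differ? Look at the barriers once more. The barrier in electronic energy above the separated molecules at ωB97M-V/def2-TZVP//B3LYP-D3(BJ)/def2-SVP in the gas phase of the bromo-bearing carbon at carbon path lies 6.4 kcal/mol below that of the bromo-bearing carbon at oxygen path. The bromo-bearing carbon at carbon path is favoured over the bromo-bearing carbon at oxygen path, of the paths computed.

Do the finished rings differ as well? The reaction energy in electronic energy between the separate, relaxed molecules of the two sides at ωB97M-V/def2-TZVP//B3LYP-D3(BJ)/def2-SVP in the gas phase on the bromo-bearing carbon at carbon path, -60.5 kcal/mol, is lower than that on the bromo-bearing carbon at oxygen path, -56.2 kcal/mol.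

Last, look at the barriers from the method that supplied the geometries: the barrier in electronic energy above the separated molecules at B3LYP-D3(BJ)/def2-SVP in the gas phase on the bromo-bearing carbon at carbon path, 8.4 kcal/mol, is lower than that on the bromo-bearing carbon at oxygen path, 14.2 kcal/mol.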